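The question is how high the barrier of the step `COC(=O)C[N+:4](=[CH2:9])[O-:5].c1coc(C[C:1]#[CH:8])n1>>COC(=O)C[N:4]1[CH2:9][C:1](Cc2ncco2)=[CH:8][O:5]1` stands, how long its two forming bonds are at the transition state, and what that transition state looks like. At first sight of the structures the forecaster judged the triple bond to be only weakly activated. It reasoned that frontier-orbital matching would give this pair no special help. It expected a barrier that belongs to an unactivated pairing of reactants.

As drawn, from left to right, this step is a 1,3-dipolar cycloaddition of a nitrone to an alkyne.

Partner A is `[CH2:9]=[N+:4]([O-:5])CC(=O)OC`, which bears N4, O5 and C9, and partner B is `[CH:8]#[C:1]Cc1ncco1`, which bears C1 and C8. Partner A has a formal positive charge on N4 and a formal negative charge on O5, with C9 as its methylene end and a double bond between N4 and C9. The ester group sits on a methylene attached to N4. Partner B is a terminal alkyne: C8 carries the hydrogen, and C1 carries a methylene that leads to the oxazole ring. In the drawing two bonds form, C9-C1 and O5-C8, and the ring of N4, C9, C1, C8 and O5 closes with five members. C9-N4 drops to a single bond, C1-C8 is drawn triple in partner B and double in the product, and the formal charges on N4 and O5 are gone.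

The forecaster reasoned that placing the oxazolylmethyl group next to C9 would be the more demanding of the two orientations and would push the barrier up. It reasoned that the alkyne would have to bend at the transition state and that this bending would cost energy. From these points it concluded that the step should not be a fast one. The forecaster reasoned that the group on C1 would leave C9-C1 somewhat longer and less developed at the transition state. It expected O5 to reach the unsubstituted terminal carbon C8 more closely. It thought that the step would release only a moderate amount of energy. It concluded that the transition state should be central, neither early nor late.

Now to the calculation. Energies are given in electronic energy at ωB97M-V/def2-TZVP//B3LYP-D3(BJ)/def2-SVP in the gas phase and a barrier is counted from the separated molecules, unless something else is named. Between the two ends of the step lies a reaction energy of -55.3 kcal/mol between the separate, relaxed molecules of the two sides, in electronic energy at ωB97M-V/def2-TZVP//B3LYP-D3(BJ)/def2-SVP in the gas phase. At this level the step releases more energy than the moderate amount that the forecaster expected. The height of the saddle point can be taken apart into the distortion of each partner and the interaction between them. The 13.4 kcal/mol of electronic energy to distort partner A, the 10.4 kcal/mol of electronic energy to distort partner B and the electronic interaction energy of -20.7 kcal/mol between them add up to the barrier of 3.1 kcal/mol in electronic energy above the separated molecules at B3LYP-D3(BJ)/def2-SVP in the gas phase. Going from the gas phase to a conductor-like polarizable continuum model of toluene at B3LYP-D3(BJ)/def2-SVP, in electronic energy, raises the barrier, counted from the separated molecules, by 3.2 kcal/mol, and going from the gas phase to a conductor-like polarizable continuum model of acetonitrile at B3LYP-D3(BJ)/def2-SVP, in electronic energy, raises the barrier, counted from the separated molecules, by 5.9 kcal/mol. The next question is the height across methods. Keeping the structures of the saddle point and of the minima on both sides as B3LYP-D3(BJ)/def2-SVP gave them, the barrier in electronic energy above the separated molecules in the gas phase is 3.1 kcal/mol at B3LYP-D3(BJ)/def2-SVP, 9.6 kcal/mol at B3LYP-D3(BJ)/def2-TZVP, 2.6 kcal/mol at PBE0-D3(BJ)/def2-SVP, 6.6 kcal/mol at ωB97X-D/def2-SVP and 10.3 kcal/mol at ωB97M-V/def2-TZVP. The blind forecast of 18.0 kcal/mol for the barrier in electronic energy above the separated molecules at ωB97M-V/def2-TZVP//B3LYP-D3(BJ)/def2-SVP in the gas phase proved 7.7 kcal/mol too high.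

The geometry of the saddle point comes next, one forming bond at a time. The optimised structure has C9-C1 at 2.23 Å at the transition state. On the carbon-carbon bond, the forecast of 2.28 Å for C9-C1 proved 0.05 Å too long, which counts as a hit. The carbon-oxygen contact stands at O5-C8 at 2.12 Å. The forecast of 2.18 Å for O5-C8 proved 0.06 Å too long, which counts as a hit. The finished ring has C9-C1 at 1.52 Å at the product end of the path and O5-C8 at 1.37 Å.

What remains is the look of the transition state, and for that the bonds are followed along the path. Along the path the bonds change in one stage. The bond orders are of Wiberg's kind, in the IAO basis and the charges are IAO charges, at B3LYP-D3(BJ)/def2-SVP. In those terms the saddle point has a bond order of 0.32 for C9-C1 at the transition state and a bond order of 0.31 for O5-C8. Beside them stand a bond order of 1.41 for C9-N4, a bond order of 2.51 for C1-C8 and a bond order of 1.24 for N4-O5. C9-C1 has covered 32% of the way to its product bond order, and O5-C8 has covered 29% of the way to its product bond order. On average the two forming bonds stand at 30% of their change in bond order. The blind forecast that the transition state would be central does not hold: the transition state is early.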